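`C/[N+:1]([CH2-:3])=[CH:6]\C#N.C[CH:2]=[CH2:9]>>C[N:1]1[CH2:3][C@@H:2](C)[CH2:9][C@@H:6]1C#N`

`C/[N+:1]([CH2-:3])=[CH:6]\C#N.CC(C)(C)[CH:2]=[CH2:9]>>CC(C)(C)[C@H:2]1[CH2:3][N:1](C)[C@H:6](C#N)[CH2:9]1`

The two reactions shown share their class: either one, taken from left to right as drawn, is a 1,3-dipolar cycloaddition of an azomethine ylide to an alkene.

Notes to self: the methyl member and the tert-butyl member start from one and the same ylide. In it, N1 bears a methyl group and a formal plus charge, C3 is a methylene end with a formal minus charge, and C6 carries the cyano group. Each left-hand side pairs this ylide with a separate alkene, with C9 as its methylene end and C2 as its substituted carbon. Each right-hand side is one neutral molecule with a five-membered ring holding one nitrogen. Around that ring the atoms run N1, C3, C2, C9, C6. Two bonds form in both reactions: C6-C9 and C3-C2. C9-C2 drops to a single bond. The carbon-nitrogen double bond at C6 is a single bond on the right-hand side, and the formal charges are gone. No pair of atoms bonded on the left is unbonded on the right. The one changed group is the substituent on C2: a methyl group in the methyl member, a tert-butyl group in the tert-butyl member. On the left-hand side it sits on an alkene carbon, directly on an atom whose bonds change. On the right-hand side it sits on that same atom, now a ring carbon carrying the new C3-C2 bond, next to C9.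

A difference of 1.0 kcal/mol or less is too close to call; above that, the lower reaction energy is the more negative or less positive one; gas phase and electronic energy are common to the four reaction energies; reactants and products keep the structures optimised at B3LYP-D3(BJ)/def2-SVP, at whichever level their energy is computed; both reaction energies are defined alike: the difference between the separate, relaxed molecules of the two sides, with the left-hand side subtracted.

For the reaction energy at B3LYP/def2-SVP the calculation returns -50.6 kcal/mol for the methyl member and -48.9 kcal/mol for the tert-butyl member: a difference of 1.7 kcal/mol, and the methyl member lies lower.

Taken at B3LYP-D3(BJ)/def2-SVP, the reaction energy is -56.7 kcal/mol in the methyl member's case and -57.7 kcal/mol in the tert-butyl member's: too close to call, the difference being 1.0 kcal/mol.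

The difference, the tert-butyl member's reaction energy less the methyl member's, is itself a reaction energy: that of a formal exchange, the tert-butyl member's reaction run forwards and the methyl member's run backwards.

On going from B3LYP/def2-SVP to B3LYP-D3(BJ)/def2-SVP the reaction energy of the methyl member shifts by -6.1 kcal/mol, the one of the tert-butyl member by -8.8 kcal/mol; that takes the difference from +1.7 kcal/mol to -1.0 kcal/mol: a change of 2.7 kcal/mol.

For 381 pairs from 354 reactions of the class, a reaction energy shifts by 7.8 kcal/mol in the median, a difference by 0.7 kcal/mol (sizes only); eight in ten differences change by 1.3 kcal/mol at most; a lower member is named at B3LYP/def2-SVP in 302 pairs; at B3LYP-D3(BJ)/def2-SVP that member stays lower in 269, gives way in 2, and the call is too close in 31; this pair is part of that count.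

Given a further pair from this class, no correction is applied: the difference at B3LYP/def2-SVP is taken over at B3LYP-D3(BJ)/def2-SVP, and eight times out of ten that misses by 1.3 kcal/mol or less; of the 302 ranked pairs the ranking survives in 269; the 0.7 kcal/mol of a difference compares with 7.8 kcal/mol for a reaction energy on its own: at least double; whether either level is right in itself, these counts do not say.

Carried over unchanged, this pair's difference would be off by 2.7 kcal/mol, outside the 1.3 kcal/mol allowed; at B3LYP/def2-SVP the lower reaction energy belongs to the methyl member; at B3LYP-D3(BJ)/def2-SVP the call is too close.

How often such an estimate holds was counted on some computed cases of the class; for further cases it may hold less often.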